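In `CNC(=O)[C@H:9]([CH3:7])[N+:1](C)(C)[O-:8]>>CNC(=O)[CH:9]=[CH2:7].C[N:1](C)[OH:8]`, the reactant carries on C9 a methylamide carbonyl group and the nitrogen N1, while C7 is the methyl carbon attached to C9. N1 bears two methyl groups and O8; as drawn, N1 has a formal positive charge and O8 a formal negative charge, which makes the reactant a neutral amine oxide. As drawn, from left to right, this step is a Cope elimination. C7 holds three hydrogens, and H7 is one of them. C7 is attached at C9 and O8 at N1, so the two atoms that H7 is bonded to, one on each side of the reaction, stand at opposite ends of the C9-N1 bond. C9 is a stereocentre in the reactant. On the right stand two molecules. One is the acrylamide `[CH2:7]=[CH:9]C(=O)NC`, in which C7 is a methylene end with two hydrogens and C9 bears one hydrogen. The other is the hydroxylamine `C[N:1](C)[OH:8]`, in which O8 bears the former H7 and neither N1 nor O8 has a formal charge. The H7-O8 bond is new on the product side. The H7-C7 bond is gone. The C9-N1 bond is gone as well, and this is the bond whose loss parts the reactant into two molecules. C7-C9 rises to a double bond, and C9 is no longer a stereocentre.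
Throughout this class one molecule becomes two; a reaction energy here is the product side's energy less the reactant side's, taken between the separate, relaxed molecules of the two sides; the level is B3LYP-D3(BJ)/def2-SVP in the gas phase, for geometries and harmonic frequencies too; free energies are for ideal gases at 298.15 K, each species at 1 atm. The electronic reaction energy of this step, 15.2 kcal/mol, becomes -2.0 kcal/mol in free energy: the correction amounts to -17.2 kcal/mol. By itself the entropy term is -14.5 kcal/mol: each of the two products has translation and rotation of its own, where the one reactant had a single share; beside the entropy term stands -2.7 kcal/mol of zero-point energy and thermal enthalpy. Leaving the class aside and counting all 8,144 computed steps in which one molecule becomes two, none larger than 24 non-hydrogen atoms, the correction has a median of -15.1 kcal/mol, and four in five lie between -17.1 kcal/mol and -13.3 kcal/mol; where no class is known, take 15.1 kcal/mol off the electronic reaction energy and keep a margin of 2.0 kcal/mol. The margin is too narrow for some kinds of splitting, though, which take off about 18 kcal/mol. Narrowed to this class (66 counted steps) the median correction is -17.1 kcal/mol and four in five fall between -18.4 kcal/mol and -16.2 kcal/mol; this step's own correction lies inside that range. The finer rule puts the reaction energy in free energy of a further step of the class at its electronic reaction energy less 17.1 kcal/mol, margin 1.3 kcal/mol (how far that range reaches from its median); neither margin says how accurate a reaction energy is at this level: each measures the spread of the correction. For this step the count of molecules alone leads to 0.1 kcal/mol, the calculation to -2.0 kcal/mol: a gap of 2.1 kcal/mol, outside the count's margin of 2.0 kcal/mol. The class's rule, worked likewise: 15.2 kcal/mol less 17.1 kcal/mol gives -1.9 kcal/mol, 0.1 kcal/mol from the computed -2.0 kcal/mol, inside the class's margin of 1.3 kcal/mol; the nearer estimate is the class's.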